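How does the three-membered ring of this amide open in the step below, and what barrier does that step carry?

Start with the groups you can read off the drawing, `NC(=O)[C@@H:2]1[O:3][CH2:5]1>>NC(=O)[CH2:2][O+:3]=[CH-:5]`: the carbonyl carbon of a primary amide group sits on C2, and its ring neighbour C5 is a methylene carbon carrying H5 and one other hydrogen. The steps classed with this one are steps that start from one molecule, taken from two public data sets and computed anew; they share one pattern of bonds with it: a carbon-hydrogen bond forms, a carbon-carbon bond breaks, a carbon-hydrogen bond breaks and a carbon-oxygen single bond becomes a double bond. For the class it counts which bonds change and which of them share an atom, nothing else in the molecule; no member has more than 10 non-hydrogen atoms.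

Now to this molecule. The reactant has a three-membered ring made of C2, C5 and O3, with the amide group as its one substituent. C2 also bears one hydrogen and is a stereocentre in the drawing, while O3 is bonded to both ring carbons and has no formal charge. Reactant and product are isomers, each a single neutral molecule, and no partner takes part. On the hydrogen's side, C5-H5 breaks and C2-H5 forms. In the ring, C2-C5 breaks, which opens it, and C5-O3 rises to a double bond. The product is an open chain. C2 is now a methylene carbon lying between the amide group and O3. O3 carries a formal positive charge, and C5, bonded to O3 and one hydrogen, carries a formal negative charge.

One level throughout, B3LYP-D3(BJ)/def2-SVP, geometries and harmonic frequencies included; 298.15 K, an ideal gas at 1 atm; in this class one molecule passes through the saddle point; each barrier is taken from the minimum at the reactant end of the path. Three terms lead from the electronic barrier to the free energy of activation: zero-point energy, thermal enthalpy, and minus the temperature times the entropy, each as a change. This step's barrier goes from 81.1 kcal/mol in electronic energy to 77.2 kcal/mol in free energy: by -3.9 kcal/mol. One molecule keeps its translation and nearly all its rotation: the entropy term alone comes to -0.3 kcal/mol. -4.2 kcal/mol is the median correction over 199 of the class's steps, and -6.1 kcal/mol to -3.2 kcal/mol holds four in five of them; the step told here lies inside that range. With only the electronic barrier of a further step in hand: take off 4.2 kcal/mol, keep 1.9 kcal/mol as margin; at least four of five counted steps lay inside. On this step the rule predicts 76.9 kcal/mol, the calculation finds 77.2 kcal/mol, 0.3 kcal/mol away, inside the margin.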